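`COc1ccccc1[C:9]1=[C:2](C)[CH2:7][S@@:1](=O)[O:8][CH2:5]1`

An ortho-methoxyphenyl group on C9 and a methyl group on C2 sit on the two alkene carbons of the reactant in the reaction `COc1ccccc1[C:9]1=[C:2](C)[CH2:7][S@@:1](=O)[O:8][CH2:5]1>>COc1ccccc1[C:9]([C:2](C)=[CH2:7])=[CH2:5].O=[S:1]=[O:8]`. As drawn, from left to right, this step is a retro-hetero-Diels-Alder loss of sulfur dioxide from a sultine to a diene.

The sultine `COc1ccccc1[C:9]1=[C:2](C)[CH2:7][S@@:1](=O)[O:8][CH2:5]1` has a ring of six atoms, read round as C9, C2, C7, S1, O8 and C5. Beyond the alkene carbons, the ring holds two methylene groups: C7 is joined to C2 and to the sulfur atom S1, and C5 is joined to C9 and to the ring oxygen O8. S1 carries C7, O8 and an oxygen atom outside the ring, and it is a stereocentre as drawn. The methyl group on C2 stands next to the methylene carbon C7, and the aryl group on C9 stands next to the methylene carbon C5. The methoxy group is on the aryl carbon adjacent to the one bonded to C9. The bonds to the aryl and methyl groups are the same on both sides of the reaction.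

Two bonds break: C7-S1 and C5-O8. They are the ring bonds that tie the sulfur unit to carbon. C2-C9 drops to a single bond. C7-C2 rises to a double bond, and C9-C5 rises to a double bond. O8-S1 rises to a double bond as well. In the diene `[CH2:7]=[C:2](C)[C:9](=[CH2:5])c1ccccc1OC`, the ring is gone and C7 and C5 are terminal methylene carbons. In `O=[S:1]=[O:8]`, S1 bears two oxygen atoms and no carbon, and its stereocentre is gone.

The geometries come from B3LYP-D3(BJ)/def2-SVP; the barriers, electronic energies in the gas phase, count from the reactant at its lowest located minimum. The transition state computed for this step is the exo one; the endo one lies lower in energy. This step's barrier is 21.0 kcal/mol at B3LYP-D3(BJ)/def2-SVP and 17.1 kcal/mol at B3LYP-D3(BJ)/def2-TZVP: it moves by -3.9 kcal/mol. The 105 steps of its class computed alike show -4.7 kcal/mol in the median for that change, eight of ten between -5.3 kcal/mol and -3.3 kcal/mol: this step lies inside that span. In eight of ten or more of these steps the class's median, added to the barrier at B3LYP-D3(BJ)/def2-SVP, gave the barrier at B3LYP-D3(BJ)/def2-TZVP to within 1.4 kcal/mol: on a next step of the class computed alike allow for that much. For this step too the sum came within the allowance: 16.3 kcal/mol, 0.8 kcal/mol from its barrier at B3LYP-D3(BJ)/def2-TZVP; without the median added the miss is 3.9 kcal/mol; this step is itself among the 105 steps counted.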